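How high is the barrier for this cobalt step in the catalytic cycle? Here is the step, start to end: `[CoH:4]<-1(<-[CH:1](=[CH2:5]1)Cc1c(SC)nc2n(c1C)cc(n2)C(c1ccccc1)=O)(<-[C-]#[O+])(<-[C-]#[O+])<-[P:3](C)(C)C>>[Co:4](<-[C-]#[O+])(<-[C-]#[O+])([CH2:5][CH2:1]Cc1c(C)n2c(nc(c2)C(=O)c2ccccc2)nc1SC)<-[P:3](C)(C)C`

Arrows in the drawing mark atoms through which ligands lend electrons to the metal, and arrows from neighbouring carbons stand for one side-on hold. In the starting drawing Co4 carries H4 as a hydride and holds the alkene through C1 and C5. C5 is the terminal methylene, and C1 carries a methylene that leads to an imidazopyrimidine with methyl, methylthio and benzoyl groups. At the start Co4 bears trimethylphosphine and two carbon monoxide ligands. The step is a hydride shift from cobalt to the inner carbon of a bound alkene. In the end drawing the former H4 sits on C1, and C5 is bonded to Co4 as an alkyl carbon. C1-H4 forms while Co4-H4 and Co4-C1 turn into an agostic contact. It is not drawn, but at the end H4 and C1 are still held by Co4, an agostic contact. The origin of structures and energies is OrbMol v2, which is a neural network potential; OrbMol v2 aims to copy ωB97M-V/def2-TZVPD, and a small network taught at that level on similar steps corrected both geometries and energies. All three points were calculated with paired spins, as a singlet.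

The forecaster had the structures, the type of step, the method and a remark on the start, but no number. The forecaster read the start as a filled, electron-rich cobalt hydride with the alkene held side-on, and it expected H4 to travel to the inner carbon C1, leaving the metal held to the terminal carbon C5 in an alkyl short of an electron pair. It reasoned that hydrogen migrates easily, its spherical orbital being able to bond in several directions at once, and it judged that the barrier ought to be modest. It weighed the carbon monoxide ligands, which keep the metal fairly electrophilic and the alkene well polarised, against the donating phosphine, which strengthens back-donation into the alkene and slightly steadies the start. It also expected mild crowding from the phosphine beside H4. The forecaster judged that the heteroaryl-methyl arm hindered C1 somewhat but pointed away from the metal and mattered little. On the energy change it reasoned that the metal lost saturation, that the new bonds roughly paid for the old ones, and that a beta-agostic contact from the fresh C1-H4 bond recovered much of the loss, and it expected a step near thermoneutral, slightly downhill. For the saddle point it expected a tight, three-centred arrangement, with H4 staying near Co4, modestly stretched, while C1-H4 stayed long.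

Here is what the calculation found. Barriers are counted from the starting minimum, as gas-phase electronic energy. The step passes over a barrier that comes to 3.1 kcal/mol. One initial conformer stands behind the barrier. For the barrier the guess came to 9.0 kcal/mol, 5.9 kcal/mol too high. The end lies 5.2 kcal/mol below the start. On end minus start the forecaster named -1.0 kcal/mol, which is 4.2 kcal/mol too high. The end minimum sits behind a barrier of 8.3 kcal/mol for the way back. The electronic energies hold no zero-point energy, and a hydrogen moves in this step.

The geometry tells the rest. At the start the alkene is already lined up with the bond from Co4 to H4. At the start P3 stands beside H4 on Co4, and at the end it still stands beside H4. At the transition state C1-H4 is 1.62 Å, after the step 1.17 Å. The guess for C1-H4 at the transition state, 1.65 Å, turned out 0.03 Å too long. Co4-H4 is 1.48 Å before the step, 1.50 Å in the transition state and 1.73 Å after the step. On Co4-H4 at the saddle point the forecaster gave 1.54 Å, which is 0.04 Å too long. Before the step Co4-C1 is 2.21 Å, at the saddle point 2.13 Å, after the step 2.21 Å. Co4-C5 is 2.06 Å at the transition state and 1.95 Å after the step. C1-C5 passes from 1.36 Å through 1.40 Å at the saddle point to 1.50 Å. Angles complete the picture: the angle Co4-H4-C1 is 86° in the transition state, and the angle C5-Co4-H4 is 88° at the saddle.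

Some limits belong in an honest note. Forms with the ligands rearranged were not computed. No other reactive group of the molecule was tried. Only this one step of the cycle was computed. The drawing fixed which carbon ends on cobalt, and the calculation did not choose it.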